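At the reactant end of the path stands one five-membered ring, `CCC[n:8]1[n:3][c:7](-c2ccccc2)[o:2][c:1]1=O`. Read around the ring, its atoms are N8, N3, C7, O2 and C1, and C1 is bonded back to N8. A propyl group is attached to N8, a phenyl group to C7, and C1 carries an exocyclic oxygen as a carbonyl group. The ring holds two nitrogens side by side, one ring oxygen and one carbonyl carbon. The reaction as drawn is `CCC[n:8]1[n:3][c:7](-c2ccccc2)[o:2][c:1]1=O>>CCC[N-:8][N+:3]#[C:7]c1ccccc1.O=[C:1]=[O:2]`. The step drawn here, read from left to right, is a loss of carbon dioxide from a 1,3,4-oxadiazol-2(3H)-one to a nitrile imine.

Reading the two sides against each other, two ring bonds break: C7-O2 and N8-C1. No bond forms in the drawing, and the ring comes apart into two fragments. C1 and O2 end up with the exocyclic oxygen in carbon dioxide, `O=[C:1]=[O:2]`, where C1-O2 rises to a double bond. The other fragment, `CCC[N-:8][N+:3]#[C:7]c1ccccc1`, keeps the chain N8, N3, C7, with the propyl group on N8 and the phenyl group on C7. It is drawn with a negative formal charge on N8, a positive formal charge on N3 and a triple bond between N3 and C7. The drawing leaves the propyl and phenyl groups untouched.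

What the drawing leaves open is how energy and bonding run along the path. Unless something else is named, an energy here is an electronic energy at B3LYP-D3(BJ)/def2-SVP in the gas phase, and a barrier is counted from the minimum at the reactant end of the path. The bond orders are of Wiberg's kind, in the IAO basis. The path has a single stage. The two bonds to watch are C7-O2 and N8-C1: at 24% of the stretch of the path in which the bonds change the electronic energy at B3LYP-D3(BJ)/def2-SVP in the gas phase is 41.2 kcal/mol above the minimum at the reactant end of the path, with C7-O2 at 1.94 Å (bond order 0.59), N8-C1 at 1.46 Å (0.95).

Do these two bonds change together or one after the other? Along the path C7-O2 changes before N8-C1. C7-O2 reaches half of its change at 27% of the stretch of the path in which the bonds change, and N8-C1 reaches half of its change at 58% of that stretch.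

Where on this stretch does the transition state lie? The transition state lies at 54% of that stretch. At the transition state, C7-O2 is further along than N8-C1, and judged by how far the bond changes have come, the transition state is late. For the height of that saddle point the calculation gives a barrier of 54.0 kcal/mol in electronic energy above the minimum at the reactant end of the path at B3LYP-D3(BJ)/def2-SVP in the gas phase. Beside it stands a barrier of 60.1 kcal/mol in electronic energy above the minimum at the reactant end of the path at ωB97M-V/def2-TZVP//B3LYP-D3(BJ)/def2-SVP in the gas phase.

The same two bonds, C7-O2 and N8-C1, come up once again on the other side of the saddle point: at 97% of the stretch of the path in which the bonds change the electronic energy at B3LYP-D3(BJ)/def2-SVP in the gas phase is 48.4 kcal/mol above the minimum at the reactant end of the path, with C7-O2 at 2.97 Å (bond order 0.01), N8-C1 at 2.22 Å (0.15). At 97% of that stretch the path is not yet at its end: the energy there lies 5.9 kcal/mol above the minimum at the product end of the path. The step comes out with a reaction energy of 42.5 kcal/mol in electronic energy between the minima at the two ends of the path at B3LYP-D3(BJ)/def2-SVP in the gas phase.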